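Start with what has to be made and broken at the labelled atoms of `CC(=O)/[CH:4]=[CH:3]/[CH:7]=[CH2:8].C=C[CH:2]=[O:5]>>C=C[C@H:2]1[CH2:8][CH:7]=[CH:3][C@@H:4](C(C)=O)[O:5]1`. The step drawn here, read from left to right, is a hetero-Diels-Alder reaction of a diene with a heterodienophile. The two new bonds are C8-C2, between two carbons, and C4-O5, from carbon to oxygen. What is lost on the way to the product is double-bond character: C2-O5, C8-C7 and C3-C4 are each double on the left, and each drops to a single bond. C7-C3, single on the left, rises to a double bond. The diene `[CH2:8]=[CH:7]/[CH:3]=[CH:4]/C(C)=O` is an open chain of six carbons, a methyl ketone with its acetyl group on C4 and a methylene end at C8. The heterodienophile `C=C[CH:2]=[O:5]` is a three-carbon aldehyde: C2 is the aldehyde carbon, double-bonded to O5 and carrying one hydrogen and a vinyl group. The product `C=C[C@H:2]1[CH2:8][CH:7]=[CH:3][C@@H:4](C(C)=O)[O:5]1` is a ring of six atoms, one oxygen and five carbons. In it, O5 links C2 and C4, and C8 is a methylene group between C2 and C7. C2 carries the vinyl group and C4 the acetyl group, each beside one hydrogen, and both carbons are drawn as stereocentres with a set configuration. The two levels differ in how the energy is computed, not in the structures: the geometries are those of B3LYP-D3(BJ)/def2-SVP; the comparison is of electronic energies in the gas phase; by reaction energy is meant the difference between the separate, relaxed molecules of the two sides. From B3LYP/def2-SVP to B3LYP-D3(BJ)/def2-SVP this step's reaction energy goes from -12.7 kcal/mol to -19.8 kcal/mol; the shift is -7.1 kcal/mol. Within the class, over 648 counted steps, the median shift is -6.7 kcal/mol, with eight of ten between -8.3 kcal/mol and -5.1 kcal/mol; this step, one of those counted, lies inside that span. For a further step of this class, the class's rule gives that step's reaction energy at B3LYP-D3(BJ)/def2-SVP as the one at B3LYP/def2-SVP less 6.7 kcal/mol, allowing 1.6 kcal/mol (how far that span reaches from its median); such a margin covers the move from one level to the other and says nothing of the error left at the second. This step by the rule: -12.7 kcal/mol less 6.7 kcal/mol comes to -19.4 kcal/mol; the value computed at B3LYP-D3(BJ)/def2-SVP is -19.8 kcal/mol; the two values lie 0.4 kcal/mol apart, inside the margin.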